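In `C[CH2:3][OH:7]` the carbon C3 carries a methyl group, the hydrogen H3 and the hydroxyl oxygen O7, which in turn holds H7. In its partner `O=[C:8]=[NH:4]` the carbon C8 stands between a terminal oxygen and the nitrogen N4, and N4 bears one hydrogen of its own. The products are `C[CH:3]=[O:7]` and `[NH2:4][CH:8]=O`, so two hydrogens change molecules in the same step. The bond C3-H3 breaks and the bond C8-H3 forms. The bond O7-H7 breaks and the bond N4-H7 forms. Between the two donor atoms, C3-O7 rises to a double bond, and between the two receiving atoms, N4-C8 drops to a single bond. At the saddle point the six reacting atoms H3, C3, O7, H7, N4 and C8 form a ring.

The drawn structures give the bookkeeping of the bonds and nothing on the energy. How high does this saddle point lie, and how much does the answer move when the level is changed? A convention is needed for that: barriers are counted from the separated molecules; unless something else is named they are given in electronic energy, in the gas phase, at B3LYP-D3(BJ)/def2-SVP. The saddle point and the minima on both sides were optimised at that level, and the other two levels are single points on those structures.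

At the level of the optimisation the calculation gives a 27.9 kcal/mol barrier in electronic energy above the separated molecules at B3LYP-D3(BJ)/def2-SVP in the gas phase. It also gives a reaction energy of -3.1 kcal/mol in electronic energy between the separate, relaxed molecules of the two sides at B3LYP-D3(BJ)/def2-SVP in the gas phase.

What does the next functional make of the same step? The calculation gives a 38.5 kcal/mol barrier in electronic energy above the separated molecules at M06-2X/def2-TZVP//B3LYP-D3(BJ)/def2-SVP in the gas phase. Stated as a shift, going from B3LYP-D3(BJ)/def2-SVP to M06-2X/def2-TZVP//B3LYP-D3(BJ)/def2-SVP, in electronic energy in the gas phase, raises the barrier, counted from the separated molecules, by 10.6 kcal/mol. For the two sides of the equation it yields a reaction energy of 0.6 kcal/mol in electronic energy between the separate, relaxed molecules of the two sides at M06-2X/def2-TZVP//B3LYP-D3(BJ)/def2-SVP in the gas phase.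

The remaining functional comes next, and here the calculation gives a 38.7 kcal/mol barrier in electronic energy above the separated molecules at ωB97M-V/def2-TZVP//B3LYP-D3(BJ)/def2-SVP in the gas phase. Against the level of the optimisation, going from B3LYP-D3(BJ)/def2-SVP to ωB97M-V/def2-TZVP//B3LYP-D3(BJ)/def2-SVP, in electronic energy in the gas phase, raises the barrier, counted from the separated molecules, by 10.8 kcal/mol. The accompanying result for the products is a reaction energy of -1.4 kcal/mol in electronic energy between the separate, relaxed molecules of the two sides at ωB97M-V/def2-TZVP//B3LYP-D3(BJ)/def2-SVP in the gas phase.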